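Notes to self, reaction as drawn: `CC(C)c1cc[c:3]([O:1]/[CH:2]=[N:5]/C)nc1>>CC(C)c1cc[c:3]([N:5](C)[CH:2]=[O:1])nc1`.

Read the left side first. C3 is a carbon of a pyridine ring, right next to the ring nitrogen, and it carries O1. O1 links to C2, which bears one hydrogen and a double bond to N5. N5 carries a methyl group. An isopropyl group sits on the ring carbon opposite C3. On the right side, C3 carries N5, N5 keeps its methyl group, and C2 carries O1 as a carbonyl oxygen. C3-O1 breaks and C3-N5 forms. O1-C2 rises to a double bond and C2-N5 drops to a single bond.

The step drawn here, read from left to right, is a Chapman rearrangement.

The forecaster pictured a nucleophilic aromatic substitution at C3, with N5 as the nucleophile and O1 as the leaving group. The forecaster reasoned that negative charge on the ring would spread onto the ring nitrogen, which should ease attack at C3 compared with a plain benzene carbon. The forecaster thought the short loop through N5, C2, O1 and C3 would be tight and costly. The isopropyl group was thought to do little. The forecaster concluded that the barrier should sit somewhat below what a phenyl migration would need. For the energy of the whole step, the forecaster reasoned that going from imidate to amide should gain amide conjugation and a carbonyl bond in place of a weaker carbon-nitrogen double bond. It expected the product to keep conjugation between the amino nitrogen and the pyridine ring. It concluded that the step should run downhill.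

On to the energies. The setting, unless another is named: electronic energy, ωB97M-V/def2-TZVP//B3LYP-D3(BJ)/def2-SVP, the gas phase, with a barrier measured from the reactant at its lowest located minimum.

For the climb to the saddle point, the calculation gives a barrier of 41.3 kcal/mol at ωB97M-V/def2-TZVP//B3LYP-D3(BJ)/def2-SVP in the gas phase, in electronic energy, above the reactant at its lowest located minimum.

The blind forecast of 33.0 kcal/mol for the barrier in electronic energy above the reactant at its lowest located minimum at ωB97M-V/def2-TZVP//B3LYP-D3(BJ)/def2-SVP in the gas phase turned out 8.3 kcal/mol too low.

Same structures, other levels: on the geometries optimised at B3LYP-D3(BJ)/def2-SVP, the saddle point's and those of the minima on both sides, the barrier in electronic energy above the reactant at its lowest located minimum in the gas phase comes to 41.2 kcal/mol at B3LYP-D3(BJ)/def2-SVP, 41.3 kcal/mol at B3LYP-D3(BJ)/6-31G(d), 40.4 kcal/mol at PBE0-D3(BJ)/def2-SVP, 42.4 kcal/mol at ωB97X-D/def2-SVP and 41.3 kcal/mol at ωB97M-V/def2-TZVP.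

Now each level against the one the geometries came from. In electronic energy in the gas phase, the change from B3LYP-D3(BJ)/def2-SVP to B3LYP-D3(BJ)/6-31G(d)//B3LYP-D3(BJ)/def2-SVP moves the barrier, counted from the reactant at its lowest located minimum, by 0.1 kcal/mol: the two values count as about the same. Next, in electronic energy in the gas phase, the change from B3LYP-D3(BJ)/def2-SVP to PBE0-D3(BJ)/def2-SVP//B3LYP-D3(BJ)/def2-SVP moves the barrier, counted from the reactant at its lowest located minimum, by 0.8 kcal/mol: the two values count as about the same. Last, in electronic energy in the gas phase, the change from B3LYP-D3(BJ)/def2-SVP to ωB97X-D/def2-SVP//B3LYP-D3(BJ)/def2-SVP raises the barrier, counted from the reactant at its lowest located minimum, by 1.2 kcal/mol.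

Where does the step lead? The computed path ends with a reaction energy of -20.8 kcal/mol at ωB97M-V/def2-TZVP//B3LYP-D3(BJ)/def2-SVP in the gas phase, in electronic energy, between the minima at the two ends of the path. Beside it stands a reaction energy of -24.9 kcal/mol at B3LYP-D3(BJ)/def2-SVP in the gas phase, in electronic energy, between the minima at the two ends of the path. The step also carries a reaction energy of -22.1 kcal/mol at ωB97M-V/def2-TZVP//B3LYP-D3(BJ)/def2-SVP in the gas phase, in electronic energy, between the reactant and the product, each at its lowest located minimum.

The blind forecast of -17.0 kcal/mol for the reaction energy in electronic energy between the reactant and the product, each at its lowest located minimum at ωB97M-V/def2-TZVP//B3LYP-D3(BJ)/def2-SVP in the gas phase turned out 5.1 kcal/mol too high.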